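In the sulfine `CC(C)/[CH:1]=[S+:4]/[O-:5]`, C1 bears an isopropyl group and one hydrogen and is doubly bonded to S4, which carries a formal positive charge and is joined to O5, which carries a formal negative charge. In the alkene `c1coc([CH:2]=[CH2:7])c1`, C2 bears one hydrogen and a furan ring, attached through the furan carbon next to the ring oxygen, while C7 is a methylene end. The product drawn for the step is `CC(C)[C@H:1]1[S:4][O:5][CH2:7][C@H:2]1c1ccco1`. As drawn, from left to right, this step is a 1,3-dipolar cycloaddition of a sulfine (a thiocarbonyl oxide) to an alkene. This sulfine has two forms, and this step starts from the one with the larger group on carbon across from the oxygen; its barrier and reaction energy count from that form alone. A new bond C1-C2 forms between the sulfine carbon and the alkene carbon that holds the furan ring. A new bond O5-C7 forms likewise between the oxygen and the methylene end. C1-S4 drops to a single bond, and C2-C7 drops to a single bond. In the product the formal charges on S4 and O5 are gone, and a five-membered ring runs through C1, S4, O5, C7 and C2, with defined stereocentres at C1 and C2. The transition state is endo. One level serves throughout, B3LYP-D3(BJ)/def2-SVP, and the energies are electronic; the structures are the gas-phase ones throughout, and a solvent model is laid on them in single-point calculations; each barrier stands above the separated molecules. This step's barrier is 7.4 kcal/mol in the gas phase and 9.0 kcal/mol in a conductor-like polarizable continuum model of toluene, a shift of +1.6 kcal/mol with the change of medium. In the class as counted, 492 steps, the median of the shifts is +1.3 kcal/mol, and +0.7 kcal/mol to +1.9 kcal/mol is the span of eight in ten; this step is one of the counted; it lies within that span. Should a further step of the class come up, the estimate of the barrier in the conductor-like model of toluene is the value in the gas phase plus 1.3 kcal/mol; that estimate has a margin of 0.6 kcal/mol, the span's greatest distance from the median; what the margin covers is the shift's spread among the counted steps, not a model's error. On the present step 7.4 kcal/mol plus 1.3 kcal/mol comes out at 8.7 kcal/mol, beside 9.0 kcal/mol computed in the conductor-like model of toluene; the gap, 0.3 kcal/mol, lies inside the margin; had nothing been added, 1.6 kcal/mol would lie between the two. Oxidised sulfur needs a larger basis than def2-SVP. With the geometries unchanged, a better level, ωB97M-V/def2-TZVP, gives this step a gas-phase barrier of 18.7 kcal/mol.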